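The groups next to the reacting atoms can be read straight off the drawing: `N#CC[C:1]#[N+:3][S-:5].CO[C@H](C)[CH:6]=[O:2]>>CO[C@H](C)[C@@H:6]1[C:1](CC#N)=[N:3][S:5][O:2]1`.

The step drawn here, read from left to right, is a 1,3-dipolar cycloaddition of a nitrile sulfide to a carbonyl group.

This way round is one of two ways in which these two partners could add; calculation alone does not settle which way such partners take in an experiment.

On the left stand two molecules. One is the nitrile sulfide, with C1, N3 and S5 in a row, C1-N3 drawn as a triple bond, a formal plus charge on N3 and a formal minus charge on S5. A cyanomethyl group sits on C1, attached there by its methylene end. The other molecule is an aldehyde: C6 carries one hydrogen and is double-bonded to O2. Next to C6 stands a stereocentre with a methoxy group and a methyl group on it. On the right stands one molecule, a five-membered ring with two carbons, a nitrogen, a sulfur and an oxygen in it, and with no formal charges. C1-C6 forms and S5-O2 forms, and these are the two new bonds. C6-O2 drops to a single bond. C1-N3 is drawn as a double bond on the product side. No bond between two atoms is gone outright. C6 becomes a stereocentre as drawn.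

A single level serves throughout, B3LYP-D3(BJ)/def2-SVP in the gas phase, for geometries and harmonic frequencies too; both reaction energies are differences between the separate, relaxed molecules of the two sides, product side less reactant side; throughout this class two molecules become one.

This step's reaction energy: -26.1 kcal/mol in electronic energy, -22.1 kcal/mol with zero-point energy; the correction is +4.0 kcal/mol.

Every vibration keeps some energy even at absolute zero, its zero-point energy; where two molecules join, part of their translation and rotation turns into new vibrations, which add to the product side's zero-point energy.

Over all 22,029 computed steps in which two molecules become one, whatever their class, none larger than 28 non-hydrogen atoms, the corrections centre on a median of +4.5 kcal/mol, with four in five between +3.4 kcal/mol and +5.6 kcal/mol; without a class to go by, the estimate is the electronic reaction energy plus 4.5 kcal/mol, give or take 1.1 kcal/mol. That margin comes from the classes counted, most of them cycloadditions, and holds less often outside them.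

For the 63 steps counted in this class alone the correction has a median of +3.7 kcal/mol and spans +3.1 kcal/mol to +4.6 kcal/mol in four cases of five; this step's own correction lies inside that range.

Knowing the class sharpens the estimate: add 3.7 kcal/mol to the electronic reaction energy of a further step to reach the one with zero-point energy, margin 0.9 kcal/mol, that range's farthest reach from its median; what the margin covers is the correction's spread, not the error of a reaction energy.

For this step the coarser estimate is -21.6 kcal/mol, the computed value -22.1 kcal/mol: 0.5 kcal/mol away, inside the coarser rule's margin of 1.1 kcal/mol.

The class's rule yields -26.1 kcal/mol plus 3.7 kcal/mol, that is -22.4 kcal/mol, and leaves 0.3 kcal/mol to the computed -22.1 kcal/mol: inside the class's margin of 0.9 kcal/mol; of the two the class's rule lands nearer. For steps of this kind the more reliable ωB97M-V/def2-TZVP puts the electronic reaction energy about 10 kcal/mol lower than B3LYP-D3(BJ)/def2-SVP does, which would make it about -36 kcal/mol for this step.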